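The exam question asks how the reaction `[CH2:1]=[NH+:4][CH2-:8].C[C:6](C)=[CH:2]CC#N>>C[C:6]1(C)[CH2:1][NH:4][CH2:8][C@H:2]1CC#N` runs from its reactant end to its product end.

The ring of atoms in which the bonds change has five members: C1, N4 and C8 come from `[CH2:1]=[NH+:4][CH2-:8]`, C6 and C2 from `C[C:6](C)=[CH:2]CC#N`. As drawn, from left to right, this step is a 1,3-dipolar cycloaddition of an azomethine ylide to an alkene. In the dipole, N4 stands in the middle and carries a hydrogen and the formal positive charge, C1 is a methylene carbon joined to N4 by a double bond, and C8 is a methylene carbon with the formal negative charge. In the alkene, C6 carries two methyl groups, C2 carries one hydrogen and the cyanomethyl group, and the two carbons are joined by a double bond. Two bonds form. C1-C6 forms at the carbon with the two methyl groups, and C8-C2 forms at the carbon with the cyanomethyl group. C1-N4 drops to a single bond, and C6-C2 drops to a single bond. The drawn product `C[C:6]1(C)[CH2:1][NH:4][CH2:8][C@H:2]1CC#N` is a ring of five atoms in which N4 keeps its hydrogen and carries no formal charge, C6 keeps both methyl groups, and C2 keeps the cyanomethyl group. The calculation follows the endo transition state, with the cyanomethyl group as the reference group.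

For the numbers below, here the level is B3LYP-D3(BJ)/def2-SVP in the gas phase, energies are told in electronic energy and a barrier is measured from the complex of the two partners, save where something else is named. Throughout, by bond order is meant the Wiberg bond order in the IAO basis, by charge the IAO charge.

The atoms to watch on the path are the two pairs that must meet, C1 with C6 and C8 with C2. How far apart are these pairs on the climb? On the computed path, 25% into the stretch of the path in which the bonds change, the electronic energy at B3LYP-D3(BJ)/def2-SVP in the gas phase stands at 4.1 kcal/mol above the complex of the two partners; C1-C6 is 2.67 Å long (bond order 0.12), C8-C2 is 2.70 Å long (0.12).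

Where does the transition state lie? 41% of the stretch of the path in which the bonds change lies before the transition state. How far have the two forming bonds come at that point? The two forming bonds have made 26% of their change in bond order at the transition state, on average: by that measure (under 40% early, over 60% late) it is early; where it lies on the way, in per cent of the stretch, is another measure. How high does the transition state stand? The calculation finds a barrier of 5.5 kcal/mol above the complex of the two partners, in electronic energy at B3LYP-D3(BJ)/def2-SVP in the gas phase. Beside it stands a barrier of 6.6 kcal/mol above the complex of the two partners, in electronic energy at ωB97M-V/def2-TZVP//B3LYP-D3(BJ)/def2-SVP in the gas phase. The path runs in one stage.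

How long are C1-C6 and C8-C2 where the stretch closes? In the calculation, 100% into the stretch of the path in which the bonds change, the electronic energy at B3LYP-D3(BJ)/def2-SVP in the gas phase stands at 45.9 kcal/mol below the complex of the two partners; C1-C6 is 1.66 Å long (bond order 0.92), C8-C2 is 1.70 Å long (0.93). From the point at 100% of that stretch the energy has 8.4 kcal/mol yet to fall to the minimum at the product end of the path. The step has a reaction energy that comes to -54.3 kcal/mol between the minima at the two ends of the path, in electronic energy at B3LYP-D3(BJ)/def2-SVP in the gas phase. For steps of this kind the more reliable ωB97M-V/def2-TZVP puts the reaction energy about 9 kcal/mol lower than B3LYP-D3(BJ)/def2-SVP does, which would make it about -63 kcal/mol for this step.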